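`C/[C:9](O)=[C:1](N)\[CH:3]=[CH:6]/N`

The ring of atoms in which the bonds change, C9, C1, C3 and C6 in `C/[C:9](O)=[C:1](N)\[CH:3]=[CH:6]/N>>C[C@:9]1(O)[C@@H:6](N)[CH:3]=[C:1]1N`, counts four atoms at the saddle point. A class here gathers steps in which the same bonds change; in this step a carbon-carbon bond forms, a carbon-carbon single bond becomes a double bond and two carbon-carbon double bonds become single bonds; its fellow members are steps that start from one molecule, from a public data set, recomputed here. The class takes in which changing bonds share an atom and leaves out all else in a structure; in size the members go up to 10 non-hydrogen atoms.

The reactant is an open-chain diene with four carbons in a row: C9-C1 and C3-C6 are drawn as double bonds, and C1-C3 is the single bond between them. C9 bears a methyl group and a hydroxy group, C1 an amino group, C3 a hydrogen, and C6, at the other end of the chain, a hydrogen and an amino group. The two ends of the diene become joined: C9-C6 forms as a new carbon-carbon single bond. C9-C1 drops to a single bond, C3-C6 drops to a single bond, and C1-C3 rises to a double bond. The product is a cyclobutene whose ring is closed by that new bond. In it C9 and C6 are neighbouring stereocentres, C9 with its methyl and hydroxy groups and C6 with its hydrogen and amino group, while C1, with its amino group, and C3, with its hydrogen, are the two alkene carbons.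

In this class one molecule passes through the saddle point; its barriers here are measured from the minimum at the reactant end of the path, at B3LYP-D3(BJ)/def2-SVP, gas phase, on that level's own geometries and harmonic frequencies. A barrier with zero-point energy is the electronic barrier plus the change in the energy that vibrations retain at absolute zero. With zero-point energy the barrier of this step reads 43.1 kcal/mol, in electronic energy 44.0 kcal/mol: they differ by the correction, -0.9 kcal/mol. Over 344 counted steps of the class: a median correction of -1.3 kcal/mol, -1.8 kcal/mol to -0.8 kcal/mol for four in five; this step's correction lies inside that range. With only the electronic barrier of a further step in hand: take off 1.3 kcal/mol, keep 0.5 kcal/mol as margin; at least four of five counted steps lay inside. Here: 44.0 kcal/mol less 1.3 kcal/mol leaves 42.7 kcal/mol, against 43.1 kcal/mol computed: 0.4 kcal/mol apart, inside the margin.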